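Bonds to make and break in `Cc1ccc(-c2nc(N3CCN(c4ccccc4)CC3)n[c:4]([O-:8])c2C#N)cc1.[CH3:3][Cl:6]>>Cc1ccc(-c2nc(N3CCN(c4ccccc4)CC3)n[c:4]([O:8][CH3:3])c2C#N)cc1.[Cl-:6]`: O8-C3 forms and C3-Cl6 breaks. This is an SN2 attack on an alkyl halide by an aryloxide. OrbMol v2, a neural network potential, gave the structures and energies.

Reading the drawing: the substrate has a six-membered ring with two nitrogens. C4 of that ring bears O8, which carries the formal negative charge, and the neighbouring ring carbon bears the cyano group. A piperazine with a phenyl group and a methylphenyl group sit on the two remaining ring carbons. In the chloromethane, C3 is bonded to Cl6 and three hydrogens. In the products, C3 is a methyl group on O8, and Cl6 stands alone as chloride with the negative charge.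

So there is one saddle point, and what do I write down as its barrier? How high is it in bare electronic energy? What does the switch to free energy do to that number, and what does the standard state do? And where does the zero of the count sit for two partners?

For these notes, one convention: read electronic energy, gas phase, counted from the separated molecules, where nothing else is named. The baseline to remember is a barrier of 9.8 kcal/mol, in electronic energy, above the separated molecules. Only one starting conformer was followed.

Now the thermal side, the part I tend to forget. The barrier, counted from the separated molecules, rises by 12.2 kcal/mol when free energy (Grimme, 1 atm) takes the place of electronic energy. The step now shows a barrier of 22.0 kcal/mol, in free energy (Grimme, 1 atm), above the separated molecules.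

For dissolved species, a standard state is the fixed reference concentration at which every species in a free energy is taken to be present. With that reference swapped in, the step shows a barrier of 20.1 kcal/mol, in free energy (Grimme, 1 M), above the separated molecules. The barrier, counted from the separated molecules, rises by 10.3 kcal/mol when free energy (Grimme, 1 M) takes the place of electronic energy.

Last note to self: two partners give me two possible zeros, so always write down which one I mean. The second zero carries a barrier of 19.4 kcal/mol, in electronic energy, above the complex of the two partners. Counted from the complex of the two partners the barrier in electronic energy is 9.6 kcal/mol higher than counted from the separated molecules. Its free-energy counterpart is a barrier of 21.0 kcal/mol, in free energy (Grimme, 1 atm), above the complex of the two partners. The potential stands in for ωB97M-V/def2-TZVPD.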